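`O=[C:4]=[CH:8]Br.O=[C:3]=[CH:1]Br`

Note to self: start from the drawing. Two copies of one small molecule meet here, `O=C=CBr` and `O=C=CBr`. In one copy, C4 carries the oxygen and is double-bonded to C8, which bears a bromine and a hydrogen. In the other copy, C3 carries the oxygen and is double-bonded to C1, which likewise bears a bromine and a hydrogen. Two bonds form, C8-C3 and C4-C1, so each bromine-bearing carbon ends up on the oxygen-bearing carbon of the other molecule. C8-C4 drops to a single bond, and C1-C3 drops to a single bond. The drawn product, `O=C1[C@H](Br)C(=O)[C@@H]1Br`, is a four-membered ring in which carbons with oxygen alternate with carbons with bromine.

The saddle point and the minima on both sides were optimised at B3LYP-D3(BJ)/def2-SVP. The levels ωB97X-D/def2-SVP and ωB97X-D/def2-TZVP are single points on those geometries. So there are three questions to keep apart. How high is the barrier at the level of the optimisation? What do the two single-point levels give for it? And how far does each of them stand from the original number? Energies are given in electronic energy at B3LYP-D3(BJ)/def2-SVP in the gas phase, unless something else is named, and a barrier is counted from the separated molecules.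

The calculation finds a barrier of 11.8 kcal/mol in electronic energy above the separated molecules at B3LYP-D3(BJ)/def2-SVP in the gas phase. Changing the functional brings a barrier of 16.4 kcal/mol in electronic energy above the separated molecules at ωB97X-D/def2-SVP//B3LYP-D3(BJ)/def2-SVP in the gas phase. Changing the basis set as well brings a barrier of 18.4 kcal/mol in electronic energy above the separated molecules at ωB97X-D/def2-TZVP//B3LYP-D3(BJ)/def2-SVP in the gas phase.

Now the reaction energies, for the two molecules going to the ring. The optimisation level has a reaction energy of -32.1 kcal/mol in electronic energy between the separate, relaxed molecules of the two sides at B3LYP-D3(BJ)/def2-SVP in the gas phase. The single point with the changed functional comes out with a reaction energy of -36.1 kcal/mol in electronic energy between the separate, relaxed molecules of the two sides at ωB97X-D/def2-SVP//B3LYP-D3(BJ)/def2-SVP in the gas phase. The single point with the changed basis set as well comes out with a reaction energy of -30.2 kcal/mol in electronic energy between the separate, relaxed molecules of the two sides at ωB97X-D/def2-TZVP//B3LYP-D3(BJ)/def2-SVP in the gas phase.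

Back to the saddle point, for the distance between levels, taken in the same order. Set against B3LYP-D3(BJ)/def2-SVP, ωB97X-D/def2-SVP//B3LYP-D3(BJ)/def2-SVP raises the barrier, counted from the separated molecules, by 4.7 kcal/mol, both in electronic energy in the gas phase. And for the remaining level, set against B3LYP-D3(BJ)/def2-SVP, ωB97X-D/def2-TZVP//B3LYP-D3(BJ)/def2-SVP raises the barrier, counted from the separated molecules, by 6.6 kcal/mol, both in electronic energy in the gas phase.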